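Two bonds to keep an eye on in `C[S:8][O:9][C@@H:4](c1cccc(Cl)c1)[C:6]#[CH:1]>>C[S@:8]([CH:1]=[C:6]=[CH:4]c1cccc(Cl)c1)=[O:9]`: C1-S8 forms and C4-O9 breaks.

Reading the left side: S8 carries a methyl group and O9, and O9 is bonded to C4. C4 also bears a hydrogen, the chloro-substituted aryl ring and the alkyne carbon C6. C1 is the terminal alkyne carbon, joined to C6 by the triple bond. Sulfur has to end up on that terminal carbon, and oxygen stays on sulfur. On the right side, S8 carries the methyl group, O9 and C1, and C1, C6 and C4 make up the allene chain. As drawn, C6-C4 rises to a double bond, O9-S8 gains double-bond character, and C1-C6 goes from a triple bond to a double bond. The reacting atoms form a ring of five atoms at the transition state: walking round it gives S8, O9, C4, C6, C1 and back to S8.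

The step drawn here, read from left to right, is a [2,3]-sigmatropic rearrangement of a propargylic sulfenate to an allenyl sulfoxide.

Now the open questions. How high is the saddle point of this step? Does another level on the identical geometries leave that number in place or move it, and in which direction, by how much?

To fix the counting, the level is ωB97M-V/def2-TZVP//B3LYP-D3(BJ)/def2-SVP in the gas phase, the energies are given in electronic energy and a barrier is counted from the reactant at its lowest located minimum, unless something else is named.

The number I carry around for this step is a barrier of 22.2 kcal/mol at ωB97M-V/def2-TZVP//B3LYP-D3(BJ)/def2-SVP in the gas phase, in electronic energy, above the reactant at its lowest located minimum.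

That is one number for one saddle point. The structures stay put for the rest of this note, and only the method laid on top of them changes. What do the other levels on hand give for them?

The barrier in electronic energy above the reactant at its lowest located minimum in the gas phase, always with the saddle point and the minima on both sides as optimised at B3LYP-D3(BJ)/def2-SVP, comes to 18.2 kcal/mol at B3LYP-D3(BJ)/def2-SVP, 16.7 kcal/mol at B3LYP-D3(BJ)/6-31G(d), 26.2 kcal/mol at M06-2X/6-311+G(d,p), 26.7 kcal/mol at M06-2X/6-31G(d) and 22.2 kcal/mol at ωB97M-V/def2-TZVP.

Each of those can also be read as a shift from the level that produced the geometries, and the sign is worth writing down each time. The entry with the same functional comes up now.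

Set against B3LYP-D3(BJ)/def2-SVP, B3LYP-D3(BJ)/6-31G(d)//B3LYP-D3(BJ)/def2-SVP lowers the barrier, counted from the reactant at its lowest located minimum, by 1.5 kcal/mol; both barriers are in electronic energy in the gas phase.

Changing the functional brings two further entries.

Set against B3LYP-D3(BJ)/def2-SVP, M06-2X/6-311+G(d,p)//B3LYP-D3(BJ)/def2-SVP raises the barrier, counted from the reactant at its lowest located minimum, by 8.0 kcal/mol; both barriers are in electronic energy in the gas phase.

The remaining entry differs from that one in its basis set.

Set against B3LYP-D3(BJ)/def2-SVP, M06-2X/6-31G(d)//B3LYP-D3(BJ)/def2-SVP raises the barrier, counted from the reactant at its lowest located minimum, by 8.5 kcal/mol; both barriers are in electronic energy in the gas phase.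

Where does the step lead, counted between its two ends?

The step has a reaction energy of -5.6 kcal/mol at ωB97M-V/def2-TZVP//B3LYP-D3(BJ)/def2-SVP in the gas phase, in electronic energy, between the minima at the two ends of the path.

The path also has a reaction energy of 2.1 kcal/mol at B3LYP-D3(BJ)/def2-SVP in the gas phase, in electronic energy, between the minima at the two ends of the path.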